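Groups on the metal first. `[Rh+2:1]<-1<-2<-3<-4(<-[cH]5[cH]1[cH]2[cH-]3[cH]45)(<-[n:3]1ccccc1-c1n(-c2ncc(S(C)(=O)=O)cc2)nc([cH:4]1)C(F)(F)F)[O:6]C(=[O:5])C(C)(C)C>>[Rh+2:1]1<-2<-3<-4<-5(<-[O:6]=C([OH:5])C(C)(C)C)(<-[n:3]6c(cccc6)-c6n(-c7ccc(S(=O)(C)=O)cn7)nc([c:4]16)C(F)(F)F)<-[cH]1[cH]2[cH-]3[cH]4[cH]15` At the start Rh1 carries cyclopentadienyl and pivalate. O6 carries the pivalate, and O5 stays free. N3 of a pyridine ring holds the rest of the ligand on Rh1. At the start C4 is within reach of Rh1, a contact that is not drawn. The pyrazole ring beside that pyridine bears a trifluoromethyl group next to C4, and its nitrogen carries a pyridyl ring with a methyl sulfone. The step is a carbon-hydrogen cleavage at rhodium in which a bound carboxylate takes the hydrogen. By the drawing, Rh1-C4 and H4-O5 form, and C4-H4 breaks. I read the end form too. The pivalate has become pivalic acid, held through O6, and a ring now runs through Rh1, N3 and C4. The complex bears a single positive charge in all, with no counterion. Opening the carboxylate chelate comes before this step and is not in the barrier. A neural network potential named OrbMol v2 provided both energies and geometries.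

The forecaster saw the drawing, the kind of step and a note on the starting form, and no number. It judged the start already preorganised: N3 held the pyridine on the cationic metal, pivalate sat through O6 alone, and C4 leaned on Rh1, and with the cost of opening a site and moving the arene paid, mainly a proton shift from C4 to the free oxygen O5 remained. It reasoned that the electron-poor pyridyl sulfone and the trifluoromethyl group beside C4 made H4 more acidic and strengthened the growing Rh1-C4 bond, while the plain cyclopentadienyl left the metal electrophilic and uncrowded and pivalate was a fairly strong base. Together these pointed to a modest barrier, kept from being trivial by some steric strain between the trifluoromethyl group and the pivalate. For the product it pictured a metallacycle with neutral pivalic acid held through O6, and it judged that a firm metal-carbon bond to an electron-poor carbon outweighed the lost metal-carboxylate ionic bond, giving mild exothermicity. At the saddle it placed Rh1-C4 nearly formed, only slightly longer than a finished bond, and C4-H4 clearly stretched, with the proton roughly midway.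

Now I turn to what the calculation found. I track the hydrogen first. C4-H4 runs from 1.08 Å before the step to 1.28 Å in the transition structure. The guess for C4-H4 at the saddle, 1.33 Å, proved 0.05 Å too long. H4-O5 goes from 1.35 Å in the transition state to 0.98 Å after the step. Then the new metal-carbon bond. Rh1-C4 goes from 2.51 Å before the step to 2.18 Å at the saddle and to 2.02 Å after the step. For Rh1-C4 at the saddle the forecast was 2.20 Å, 0.02 Å too long. Now the other contacts on Rh1. Rh1-O6 is 2.02 Å before the step, 2.06 Å at the saddle point and 2.12 Å after the step. Rh1-N3 is 2.11 Å in the transition state, against 2.09 Å before the step and 2.10 Å after the step. Angles next. The angle C4-H4-O5 measures 172° in the transition structure. The angle O6-Rh1-C4 measures 98° at the transition state. At the transition state the angle N3-Rh1-C4 is 77°, after the step 77°.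

Then the energies. OrbMol v2 approximates ωB97M-V/def2-TZVPD, and a small network taught at that level on like steps corrected the electronic energies. Zero-point energy is missing from the electronic energies, while a hydrogen moves in this step. Values are gas-phase electronic energy, counted from the starting form. The step passes through a saddle point 5.6 kcal/mol above the start. A single starting conformer stands behind the barrier. The forecast of 10.0 kcal/mol for the barrier was 4.4 kcal/mol too high. I look at the end of the step. The step ends 12.2 kcal/mol below its start. The guess for end minus start, -4.0 kcal/mol, was 8.2 kcal/mol too high. One limit remains for me to note. The remaining steps of the cycle were left out.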